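Which bonds have to be made and broken here, and between which atoms? Start from the reaction as drawn: `c1ccc(C[N:8]=[N+:5]=[N-:1])cc1.C[C:4]#[C:6]Br>>C[c:4]1[n:1][n:5][n:8](Cc2ccccc2)[c:6]1Br`. The step drawn here, read from left to right, is a 1,3-dipolar cycloaddition of an azide to an alkyne.

Two new bonds form, N8-C6 and N1-C4, and no bond between two atoms is lost outright. What are the two partners? One is benzyl azide: a methylene group joins a phenyl ring to N8, which starts the chain of three nitrogens N8, N5, N1, with a formal positive charge on N5 and a formal negative charge on N1. The other is an alkyne, its carbons C4 and C6 joined by the triple bond C6-C4. What sits at the reacting atoms? C4 bears a methyl group, C6 a bromine atom, and N8 the benzyl group, while N1 carries no substituent. The product is a triazole, a ring of five atoms: the three nitrogens in a row, closed by C4 and C6. The methyl-bearing carbon C4 is bonded to N1 there, and the bromine-bearing carbon C6 to N8.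

Every structure stays as optimised in the gas phase; a solvent model changes the energy alone; all barriers rest on electronic energies from B3LYP-D3(BJ)/def2-SVP; each barrier stands above the separated molecules. This step's barrier stands at 13.8 kcal/mol in the gas phase and at 15.0 kcal/mol in a conductor-like polarizable continuum model of toluene; that makes a shift of +1.2 kcal/mol. Among the steps counted for the class, 486 in all, the median shift of the barrier is +1.1 kcal/mol; eight of ten lie between +0.6 kcal/mol and +1.7 kcal/mol; this step belongs to those counted and lies within that span. If a further step of this class is in question, the barrier in the conductor-like model of toluene is estimated as the one in the gas phase plus 1.1 kcal/mol, the margin being 0.6 kcal/mol, the span's greatest distance from the median; the margin speaks of the shift alone and leaves open whether the continuum model is right; with 0.6 kcal/mol of margin on 1.1 kcal/mol, eight cases of ten share the sign of the shift, while its size runs from +0.6 kcal/mol to +1.7 kcal/mol. For the step at hand, 13.8 kcal/mol plus 1.1 kcal/mol gives 14.9 kcal/mol, and the calculation in the conductor-like model of toluene has 15.0 kcal/mol; the gap, 0.1 kcal/mol, lies inside the margin; with nothing added the gap would be 1.2 kcal/mol.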